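How does this open chain become a ring, `CO[C:9](=[CH2:7])[N-:5][N+:1]#[C:8]c1ccc([N+](=O)[O-])cc1>>CO[C:9]1=[N:5][N:1]=[C:8](c2ccc([N+](=O)[O-])cc2)[CH2:7]1`, and what happens along the way?

Start with the bonds that have to be made and broken. C8-C7 is the one new bond: it joins C8, the carbon carrying the nitrophenyl ring, to C7, the methylene end of the chain. No bond is drawn as breaking. The rest of the change sits in bonds already present. C9-C7 is drawn double in the reactant and drops to a single bond in the product. N5-C9 is drawn single in the reactant and rises to a double bond. C8-N1 is drawn triple in the reactant and double in the product. N5-N1 is drawn single on both sides. The reactant carries a formal negative charge on N5 and a formal positive charge on N1, and the product has neither of these on those two atoms. The methoxy group stays on C9, the nitrophenyl ring stays on C8, and C7 carries two hydrogens in both structures.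

The step drawn here, read from left to right, is a 1,5-electrocyclisation of an N-vinyl nitrile imine.

The product has a five-membered ring. Going round it, the atoms are C7, C8, N1, N5 and C9. The two drawings give you the ends of the path, and everything between them is still open, so let us walk it from the reactant end.

What follows is electronic energy at B3LYP-D3(BJ)/def2-SVP in the gas phase, with each barrier counted from the minimum at the reactant end of the path, wherever nothing else is named. Likewise, by bond order is meant the Wiberg bond order in the IAO basis, by charge the IAO charge. The path has a single stage.

How high is the barrier to forming C8-C7? The calculation gives a 14.0 kcal/mol barrier above the minimum at the reactant end of the path, in electronic energy at B3LYP-D3(BJ)/def2-SVP in the gas phase. The same climb comes out as a 10.8 kcal/mol barrier above the minimum at the reactant end of the path, in electronic energy at ωB97M-V/def2-TZVP//B3LYP-D3(BJ)/def2-SVP in the gas phase.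

Where does the transition state lie? The transition state comes at 27% of the stretch of the path in which the bonds change.

How far has C8-C7 come at that saddle point? Early or late is judged here by the bond order: the forming bond has come 24% of its way at the transition state (early under 40%, late over 60%), which makes it early; the place on the way, in per cent of the stretch, is a second measure.

And where along the stretch is C8-C7 changed by half? C8-C7 is half changed at 47% of the stretch of the path in which the bonds change.

Now look at the pair C8 and C7 again: 49% into the stretch of the path in which the bonds change, the electronic energy at B3LYP-D3(BJ)/def2-SVP in the gas phase stands at 9.4 kcal/mol above the minimum at the reactant end of the path; C8-C7 is 2.26 Å long (bond order 0.55).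

Then turn to the same two atoms once more: 99% into that stretch the energy stands at -28.6 kcal/mol; C8-C7 is 1.67 Å long (bond order 0.96).

From the point at 99% of that stretch the energy has 17.7 kcal/mol yet to fall to the minimum at the product end of the path. The step comes out with a reaction energy of -46.3 kcal/mol between the minima at the two ends of the path, in electronic energy at B3LYP-D3(BJ)/def2-SVP in the gas phase. On the same geometries the more reliable ωB97M-V/def2-TZVP gives this step a reaction energy of -58.4 kcal/mol.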